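I begin with what the forecaster could see. It had the drawn structures, the list of bonds that change, the method and the medium. It had no number from any calculation. I put myself in the same seat and read the reaction: `O=[C:2](O)[NH:3][CH2:5][C:7](O)(O)[OH:4]>>O[C:7](O)=[O:4].[NH:3]=[CH2:5].O=[CH:2]O`.

The reactant is `O=[C:2](O)[NH:3][CH2:5][C:7](O)(O)[OH:4]`. C7 carries three hydroxyl groups and one carbon neighbour, C5. C5 is a methylene group bonded to N3. N3 is bonded to C2, the carbon of the carbamic acid group. H4 is the hydrogen on O4, one of the three hydroxyl oxygens on C7.

The products are three molecules: `O[C:7](O)=[O:4]`, `[NH:3]=[CH2:5]` and `O=[CH:2]O`. I check each bond against that. C2-H4 forms. O4-H4 breaks. C7-C5 breaks. N3-C2 breaks. C7-O4 rises to a double bond. C5-N3 rises to a double bond. The reacting atoms are H4, O4, C7, C5, N3 and C2, so they make a ring of six atoms at the saddle point.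

Now the forecast. The forecaster reasoned that the hydroxyl groups on C7 would push electron density into the departing carbon-carbon bond. It reasoned that the lone pair on N3 would stand ready to make the imine. Both effects were expected to bring the barrier down compared with a retro-ene reaction of a hydrocarbon. Against this, the forecaster argued that a carbonyl carbon should be a poor acceptor for a hydrogen coming from oxygen. It thought that a ring of six atoms with several bonds loosening at once should cost energy too. The forecaster weighed the two sides and guessed one value for the barrier. On the hydrogen, the forecaster pictured H4 roughly in the middle between O4 and C2, with the new carbon-hydrogen bond expected to be somewhat long. The forecaster assumed a reaction that gives off much energy, which it thought would pull the transition state only moderately toward the reactant side. Its guess for the position was therefore central.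

Next, the calculation. I take geometry before anything else. The saddle point shows 1.39 Å for C2-H4 and 1.28 Å for O4-H4 and 2.43 Å for C7-C5 and 1.46 Å for N3-C2 at the transition state.

For the bonding I need a definition: charges are IAO charges and bond orders are Wiberg bond orders in the IAO basis, at B3LYP-D3(BJ)/def2-SVP on the data set's geometries. The calculation gives C2-H4 with a bond order of 0.36 at the transition state and O4-H4 with a bond order of 0.41. The two heavy-atom bonds of the ring come next: the bond order of C7-C5 at the transition state, 0.24, is smaller than that of N3-C2, 0.92. The two bonds that gain order show up as C7-O4 with a bond order of 1.40 at the transition state and C5-N3 with a bond order of 1.39.

How far has each bond come? For the carbon-carbon bond, C7-C5 has made 74% of its change in bond order. For the nitrogen-carbon bond, N3-C2 has made 21% of its change in bond order. For the two bonds to H4: C2-H4 has made 41% of its change in bond order, and O4-H4 has made 52% of its change in bond order. Over the set, the four forming and breaking bonds have made 47% of their change in bond order on average.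

Now the energies. The convention comes before any value: energies are given in electronic energy at B3LYP-D3/TZVP in the gas phase, unless something else is named, and a barrier is counted from the reactant as the data set optimised it on its own. Bond orders and charges are ours, at B3LYP-D3(BJ)/def2-SVP on the geometries of the RGD1 data set; the energies are that set's own, at B3LYP-D3/TZVP; the set assigned the saddle point to this reaction with a trained classifier, and it reports no path followed from it at a DFT level. The calculation gives a barrier of 89.3 kcal/mol in electronic energy at B3LYP-D3/TZVP in the gas phase (above the reactant as the data set optimised it on its own). Between the two sides it gives a 48.9 kcal/mol reaction energy in electronic energy at B3LYP-D3/TZVP in the gas phase (between the molecules of the two sides, each as the data set optimised it on its own). For the back reaction it gives a 40.4 kcal/mol reverse barrier in electronic energy at B3LYP-D3/TZVP in the gas phase (above the separate products, each as the data set optimised it on its own). At this level the forward reaction is uphill, so the forecaster's assumption that it gives off much energy does not hold.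

I go through the verdicts one by one. On the new bond to carbon: the blind forecast of 1.40 Å for C2-H4 at the transition state was 0.01 Å too long, which counts as a hit. On the bond from oxygen to hydrogen: the forecast of 1.20 Å for O4-H4 was 0.08 Å too short, which counts as a hit. On the position of the saddle point: the blind forecast that the transition state would be central holds: this is a central transition state. On the barrier: the blind forecast of 38.0 kcal/mol for the barrier in electronic energy at B3LYP-D3/TZVP in the gas phase (above the reactant as the data set optimised it on its own) was 51.3 kcal/mol too low.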